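Take the bonds you have to make and break in `NC(=O)/[CH:3]=[CH:9]/[C:2](=[O:5])[NH2:8]>>NC(=O)[CH:3]([CH:9]=[C:2]=[O:5])[NH2:8]`: N8-C3 forms and C2-N8 breaks. The steps of its class are taken from two public data sets and computed anew: those in which the same pattern of bonds between the same elements forms, breaks and changes in order.

What is the starting molecule? It is fumaramide, a chain of four carbons with a primary amide group at each end and a double bond in the middle, drawn trans. One of the two amide groups reacts, so let us go through its atoms. C2 is the carbonyl carbon, doubly bound to O5 and singly bound to the amide nitrogen N8, which carries two hydrogens. C2 is attached to C9, and C9 is joined by the double bond to C3. C9 and C3 each carry one hydrogen. C3 also carries the second amide group, whose atoms have no labels and whose bonds stay as drawn.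

What happens to N8? It leaves C2, the carbonyl carbon of its own amide group, and lands on C3, the other end of the double bond, two bonds along the chain from C2. With that, C3-C9 drops to a single bond and C2-C9 rises to a double bond. C2-O5 is drawn double on both sides of the arrow.

What is new in the product? You now have a ketene unit running from C9 through C2 to O5, and an amino group on C3, which bears N8, its hydrogen, the untouched amide group and C9.

And at the saddle point? There N8, C3, C9 and C2 form a ring of four atoms, and C2-O5 lies outside that ring.

Counted from the minimum at the reactant end of the path: electronic energies, gas phase, geometries from B3LYP-D3(BJ)/def2-SVP throughout. This step's barrier is 62.2 kcal/mol at M06-2X/def2-TZVP and 60.5 kcal/mol at ωB97M-V/def2-TZVP: it moves by -1.7 kcal/mol. Its class, 181 steps computed alike, has a median of -1.5 kcal/mol for that change, with eight of ten from -2.2 kcal/mol to -0.9 kcal/mol: this step lies inside that span. The barrier at M06-2X/def2-TZVP with the class's median added came within 0.7 kcal/mol of the barrier at ωB97M-V/def2-TZVP in eight of ten or more of these steps: allow for as much on a next step of the class. This step's own sum, 60.7 kcal/mol, misses its barrier at ωB97M-V/def2-TZVP by 0.2 kcal/mol: within the allowance; without the median added the miss is 1.7 kcal/mol; this step is itself among the 181 steps counted.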